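The bonds to settle in `COC(=O)C[C@@H]1[C@@H](C)[C@@H:7]2[N:4]=[N:5][C@@:3]1(C(N)=O)[N:6]=[N:2]2>>COC(=O)C[C@@H]1[C@@H](C)[CH:7]=[N:4][N:5]=[C:3]1C(N)=O.[N:2]#[N:6]` are C3-N6 and N2-C7, and both of them break. As drawn, from left to right, this step is a retro-Diels-Alder loss of dinitrogen from the bridged adduct of an azine and an alkene or allene. Let us read the bicycle on the left. C3 and C7 are the two bridgeheads, and three bridges join them. One bridge is N5 and N4, a second is N6 and N2, and the third is a pair of ring carbons. C3 carries the amide group and C7 carries a hydrogen. The ring carbon next to C3 bears the side chain with the ester group, and the ring carbon next to C7 bears the methyl group. N2 and N6 leave as one molecule of dinitrogen, and N2-N6 rises to a triple bond. In the six-membered ring that stays behind, C3-N5 rises to a double bond, C7-N4 rises to a double bond, and N4-N5 drops to a single bond.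

We take the saddle point and the minima on both sides as optimised at B3LYP-D3(BJ)/def2-SVP, and every other level we discuss is a single point on those geometries. How high is the saddle point, what is the reaction energy, and how far do these numbers differ from level to level? We need a convention for the energies: unless something else is named, barriers are counted from the reactant at its lowest located minimum and given in electronic energy, in the gas phase, at B3LYP-D3(BJ)/def2-SVP. For the climb, the calculation gives a barrier of 6.1 kcal/mol at B3LYP-D3(BJ)/def2-SVP in the gas phase, in electronic energy, above the reactant at its lowest located minimum. The step as a whole comes out with a -36.4 kcal/mol reaction energy at B3LYP-D3(BJ)/def2-SVP in the gas phase, in electronic energy, between the separate, relaxed molecules of the two sides.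

Now we strike the dispersion term and keep the basis set. Here we have a barrier of 5.7 kcal/mol at B3LYP/def2-SVP//B3LYP-D3(BJ)/def2-SVP in the gas phase, in electronic energy, above the reactant at its lowest located minimum, and for the whole step we have a -42.2 kcal/mol reaction energy at B3LYP/def2-SVP//B3LYP-D3(BJ)/def2-SVP in the gas phase, in electronic energy, between the separate, relaxed molecules of the two sides. At B3LYP-D3(BJ)/def2-SVP, in electronic energy, the D3(BJ) dispersion term moves the barrier, counted from the reactant at its lowest located minimum, by 0.4 kcal/mol: the two values count as about the same.

With the dispersion term back in, we turn to two other basis sets. One of them brings a barrier of 6.1 kcal/mol at B3LYP-D3(BJ)/6-31G(d)//B3LYP-D3(BJ)/def2-SVP in the gas phase, in electronic energy, above the reactant at its lowest located minimum, beside a -34.9 kcal/mol reaction energy at B3LYP-D3(BJ)/6-31G(d)//B3LYP-D3(BJ)/def2-SVP in the gas phase, in electronic energy, between the separate, relaxed molecules of the two sides. Going from B3LYP-D3(BJ)/def2-SVP to B3LYP-D3(BJ)/6-31G(d)//B3LYP-D3(BJ)/def2-SVP, in electronic energy in the gas phase, moves the barrier, counted from the reactant at its lowest located minimum, by 0.0 kcal/mol: the two values count as about the same. The other brings a barrier of 5.0 kcal/mol at B3LYP-D3(BJ)/def2-TZVP//B3LYP-D3(BJ)/def2-SVP in the gas phase, in electronic energy, above the reactant at its lowest located minimum, beside a -42.3 kcal/mol reaction energy at B3LYP-D3(BJ)/def2-TZVP//B3LYP-D3(BJ)/def2-SVP in the gas phase, in electronic energy, between the separate, relaxed molecules of the two sides. Going from B3LYP-D3(BJ)/def2-SVP to B3LYP-D3(BJ)/def2-TZVP//B3LYP-D3(BJ)/def2-SVP, in electronic energy in the gas phase, lowers the barrier, counted from the reactant at its lowest located minimum, by 1.1 kcal/mol.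

Two further levels remain, each with a functional and a basis set of its own. On the board we write a barrier of 7.8 kcal/mol at M06-2X/6-311+G(d,p)//B3LYP-D3(BJ)/def2-SVP in the gas phase, in electronic energy, above the reactant at its lowest located minimum, beside a -40.5 kcal/mol reaction energy at M06-2X/6-311+G(d,p)//B3LYP-D3(BJ)/def2-SVP in the gas phase, in electronic energy, between the separate, relaxed molecules of the two sides. Going from B3LYP-D3(BJ)/def2-SVP to M06-2X/6-311+G(d,p)//B3LYP-D3(BJ)/def2-SVP, in electronic energy in the gas phase, raises the barrier, counted from the reactant at its lowest located minimum, by 1.7 kcal/mol. The last entry is a barrier of 9.2 kcal/mol at ωB97X-D/6-311+G(d,p)//B3LYP-D3(BJ)/def2-SVP in the gas phase, in electronic energy, above the reactant at its lowest located minimum, beside a -39.2 kcal/mol reaction energy at ωB97X-D/6-311+G(d,p)//B3LYP-D3(BJ)/def2-SVP in the gas phase, in electronic energy, between the separate, relaxed molecules of the two sides. Going from B3LYP-D3(BJ)/def2-SVP to ωB97X-D/6-311+G(d,p)//B3LYP-D3(BJ)/def2-SVP, in electronic energy in the gas phase, raises the barrier, counted from the reactant at its lowest located minimum, by 3.1 kcal/mol.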